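`C[C:10]1=[CH:8][CH2:6][S:3](=O)(=O)[CH2:7][CH:4]=[C:2]1c1ccccc1Cl`

The bonds to make and break, C6-S3 and C7-S3 among them, stand in this reaction: `C[C:10]1=[CH:8][CH2:6][S:3](=O)(=O)[CH2:7][CH:4]=[C:2]1c1ccccc1Cl>>C/[C:10]([CH:8]=[CH2:6])=[C:2](\c1ccccc1Cl)[CH:4]=[CH2:7].O=[S:3]=O`. The step drawn here, read from left to right, is a cheletropic loss of sulfur dioxide from a 2,7-dihydrothiepine 1,1-dioxide to a hexa-1,3,5-triene whose middle double bond is cis along the chain. In the triene that forms, the chain runs cis through the middle double bond, so the two other groups on that bond, one of them a methyl group, stand cis to each other; whether the bond is labelled E or Z depends only on the priority ranks of its groups.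

What are you looking at on the left? You have a seven-membered ring of six carbons and one sulfur. The sulfur, S3, carries two oxygens by double bonds and sits between two methylene carbons, C6 and C7. From C6 the ring runs to C8, which bears one hydrogen and is double-bonded to C10. C10 carries the methyl group and is singly bonded to C2. C2 carries the chlorophenyl group, its chlorine ortho to the point of attachment, and is double-bonded to C4, which bears one hydrogen and is singly bonded to C7.

What has to go? C6-S3 and C7-S3 both break, and S3 leaves with its two oxygens as sulfur dioxide, the second product. Does any bond join atoms that were apart? None does: the ring simply opens. What becomes of the carbons? C6-C8 and C4-C7 each rise to a double bond, and C6 and C7 are now the methylene ends of two vinyl groups. C10-C2 rises to a double bond, while C8-C10 and C2-C4 each drop to a single bond. On that new middle double bond, C10 bears the methyl group and one vinyl group, and C2 bears the chlorophenyl group and the other vinyl group.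

On geometries from B3LYP-D3(BJ)/def2-SVP throughout: electronic energies in the gas phase, with barriers from the reactant at its lowest located minimum. At M06-2X/def2-TZVP this step's barrier is 36.7 kcal/mol, at ωB97M-V/def2-TZVP 39.5 kcal/mol: a move by +2.8 kcal/mol. The 109 steps of its class computed alike show +2.7 kcal/mol in the median for that change, eight of ten between +2.5 kcal/mol and +3.0 kcal/mol: this step lies inside that span. For a next step computed alike expect the barrier at ωB97M-V/def2-TZVP within 0.3 kcal/mol of its barrier at M06-2X/def2-TZVP plus the class's median: the sum lay that near in eight of ten or more of the steps counted. Taken as it is, this step's barrier at M06-2X/def2-TZVP misses the one at ωB97M-V/def2-TZVP by 2.8 kcal/mol; the sum with the median, 39.4 kcal/mol, is 0.1 kcal/mol off, within the allowance. This step is one of the 109 steps counted.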